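Trust the drawing first, and nothing beyond it until it has been checked. The step as drawn is `COC(OC)C(=O)[N:5]=[S@:7](C)[CH2:6][C:8](Cl)=[CH2:9]>>COC(OC)C(=O)[N:5]([CH2:9][C:8](Cl)=[CH2:6])[S:7]C`.

On the left, S7 carries a methyl group and the methylene carbon C6, and a double bond joins it to N5. N5 bears an acyl group: a carbonyl carbon attached to a carbon with two methoxy groups. C6 is joined to C8, C8 carries the chlorine, and a double bond joins C8 to the terminal methylene carbon C9. S7 is drawn as a stereocentre. On the right, N5 has three neighbours: the same acyl group, S7 and C9. S7 keeps its methyl group and has two neighbours, and no stereocentre is drawn there. The chlorine stays on C8, but the labels deserve a second look: C9, the terminal carbon on the left, is the methylene carbon on nitrogen on the right, and C6 is now the terminal carbon.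

The step drawn here, read from left to right, is a [2,3] rearrangement of an allyl sulfilimine to an N-allyl sulfenamide.

Which bonds have to change? C9-N5 forms and C6-S7 breaks. C8-C6 rises to a double bond, and C9-C8 and N5-S7 each drop to a single bond. The acyl group, the methyl group and the chlorine are drawn unchanged.

A claim needs its terms, so here they are. What follows is electronic energy at B3LYP-D3(BJ)/def2-SVP in the gas phase, with each barrier counted from the minimum at the reactant end of the path, wherever nothing else is named. By bond order is meant the Wiberg bond order in the IAO basis, by charge the IAO charge.

Start with the two atom pairs at stake: how far apart are C9 and N5, and what of C6 and S7? The point at 25% of the stretch of the path in which the bonds change has an electronic energy at B3LYP-D3(BJ)/def2-SVP in the gas phase of 5.0 kcal/mol above the minimum at the reactant end of the path, with 2.78 Å for C9-N5 (bond order 0.05), 1.95 Å for C6-S7 (0.76).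

Where does the transition state lie? The transition state comes at 52% of the stretch of the path in which the bonds change.

How far have the bond changes come there? Judged by how far the bond changes have come at the transition state, 31% on average (under 40% early, over 60% late), the transition state is early; the per cent of the stretch says where it lies on the way, which is another measure.

And how high does the transition state stand? The calculation finds a barrier that comes to 7.6 kcal/mol in electronic energy above the minimum at the reactant end of the path at B3LYP-D3(BJ)/def2-SVP in the gas phase. A sceptic asks for a second figure on that height, and beside it stands a barrier that comes to 16.3 kcal/mol in electronic energy above the minimum at the reactant end of the path at ωB97M-V/def2-TZVP//B3LYP-D3(BJ)/def2-SVP in the gas phase.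

The path runs in one stage.

What do C9-N5 and C6-S7 show on the other side of the transition state? The point at 99% of the stretch of the path in which the bonds change has an electronic energy at B3LYP-D3(BJ)/def2-SVP in the gas phase of 18.9 kcal/mol below the minimum at the reactant end of the path, with 1.52 Å for C9-N5 (bond order 0.91), 2.82 Å for C6-S7 (0.04).

One caution: the point at 99% of that stretch is not the path's end: its energy stands 15.1 kcal/mol above the minimum at the product end of the path. The step as a whole carries a -34.0 kcal/mol reaction energy in electronic energy between the minima at the two ends of the path at B3LYP-D3(BJ)/def2-SVP in the gas phase. Oxidised sulfur needs a larger basis than def2-SVP. With the geometries unchanged, a better level, ωB97M-V/def2-TZVP, gives this step a reaction energy of -26.8 kcal/mol.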